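Which bonds change in the step `C[C:7]1=[CH:3]C[CH:1]=[CH:9]1.C[C:2]#[C:6]C#N>>C[C:7]1=[CH:9][C@H:1]2C[C@@H:3]1[C:2](C)=[C:6]2C#N`, and how far and which way is its barrier corrected?

One molecule is a methylcyclopentadiene, a five-membered ring whose double bonds are C3-C7 and C9-C1. Its reacting ends are C3 and C1, each bearing one hydrogen and both linked to the methylene carbon of the ring; a methyl group sits on C7, next to C3, and C9, next to C1, bears one hydrogen. The partner is an alkyne whose carbon C2 bears a methyl group and whose carbon C6 bears a cyano group. The step drawn here, read from left to right, is a Diels-Alder reaction with an alkyne as the dienophile.

Two bonds form: C3-C2 joins the diene end beside the methyl-bearing C7 to the methyl-bearing alkyne carbon, and C1-C6 joins the other diene end to the cyano-bearing alkyne carbon. C3-C7 drops to a single bond, C9-C1 drops to a single bond, and C7-C9 rises to a double bond. C2-C6, the triple bond of the alkyne, becomes a double bond. At the saddle point the reacting atoms form a ring of six atoms. In the product `C[C:7]1=[CH:9][C@H:1]2C[C@@H:3]1[C:2](C)=[C:6]2C#N` the new bridge C2-C6 spans C3 and C1, and each of these two ring carbons now bears one hydrogen and is a stereocentre.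

In this class two molecules meet at the saddle point; its barriers here are measured from the separated molecules, at B3LYP-D3(BJ)/def2-SVP, on that level's own geometries and harmonic frequencies, each gas ideal at 1 atm, 298.15 K. To reach a free energy of activation the electronic barrier is corrected for zero-point energy, for thermal enthalpy and, through minus the temperature times its change, for entropy. This step's correction, +12.7 kcal/mol, is the barrier in free energy, 26.0 kcal/mol, less the electronic barrier, 13.3 kcal/mol. Taken alone the entropy term amounts to +11.8 kcal/mol; joining two freely moving molecules into one unit at the saddle point trades translation and rotation for vibration. Counted over 377 of the class's steps, the correction has a median of +13.5 kcal/mol; the middle four fifths reach from +11.9 kcal/mol to +15.3 kcal/mol; the step told here lies inside that range. To estimate a further step of this class, add 13.5 kcal/mol to its electronic barrier and expect to be within 1.8 kcal/mol, as for at least four in five counted steps. Checked on this step itself: 26.8 kcal/mol from the rule, 26.0 kcal/mol from the calculation, a distance of 0.8 kcal/mol, inside the margin.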